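What the forecaster could see were the drawn structures, the list of bonds that change, and the level and medium; no energy, length or bond order of the calculation was available to it. The reactants are the amide `CCC(C)C(N)=O` and water, `O`, and the product is the single molecule `CCC(N)(O)C(C)O`. With labels on the reacting atoms the step reads `C[CH2:3][CH:8](C)[C:9](N)=[O:5].[OH2:4]>>C[CH2:3][C:9](N)([OH:5])[CH:8](C)[OH:4]`. In the reactant, C8 carries a methyl group, the ethyl carbon C3 and the amide carbon C9, and C9 is double-bonded to O5 and bears the amino group. In the product, C3 is attached to C9, O4 sits on C8 as a hydroxyl group, and the former H4 sits on O5. Three bonds are new: C9-C3 forms, C8-O4 forms and O5-H4 forms. Two are lost: C8-C3 breaks and O4-H4 breaks. C9-O5 drops to a single bond. The six reacting atoms C3, C8, O4, H4, O5 and C9 make up a ring at the transition state.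

The forecaster reasoned that the nitrogen lone pair stabilises the amide carbonyl, so that turning C9-O5 into a single bond should be costly. It reasoned that the ethyl group has neither a lone pair nor a pi system with which to bridge C8 and C9. The methyl group on C8 was expected to give only weak help. Water was thought to be a poor nucleophile and a poor acid, and the forecaster pictured an awkward cyclic arrangement in which O4 would have to reach C8. The forecaster concluded that the barrier should be very high. The forecaster judged that the product would stand above the reactants in energy, and it inferred that the transition state would be late. The proton H4 was expected to lean toward O5, with O4-H4 stretched and O5-H4 the shorter of the two.

The geometry of the saddle point comes next. For the five forming and breaking bonds the calculation gives lengths of 1.71 Å for C9-C3 and 2.32 Å for C8-O4 and 1.58 Å for O5-H4 and 2.23 Å for C8-C3 and 1.03 Å for O4-H4 at the transition state. How far each bond has changed needs a definition: bond orders are Wiberg bond orders in the IAO basis and charges are IAO charges, at B3LYP-D3(BJ)/def2-SVP on the data set's geometries. On the migrating carbon: C8-C3 has made 79% of its change in bond order at the transition state, and C9-C3 has made 71% of its change in bond order. On the two bonds of H4: O4-H4 has made 24% of its change in bond order, and O5-H4 has made 23% of its change in bond order. On the bond from water to carbon: C8-O4 has made 22% of its change in bond order. The carbonyl bond shows a bond order of 1.21 for C9-O5. Across the carbon and the proton events: at the transition state, O4-H4 is less advanced than C8-C3, and at the transition state, O5-H4 is less advanced than C9-C3. Over all five bonds, the several forming and breaking bonds have made 44% of their change in bond order on average at the transition state, and the calculation gives a synchronicity of 0.64 at the transition state. The charges at the carbon that gives up C3 and at the incoming oxygen are a charge of 0.12 e on C8 at the transition state and a charge of -0.67 e on O4.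

The energies need their convention: the level is B3LYP-D3/TZVP in the gas phase and the energies are given in electronic energy, unless something else is named; a barrier is counted from the separate reactants, each as the data set optimised it on its own. The saddle point and the energies, at B3LYP-D3/TZVP, come from the RGD1 data set, which assigned the saddle point to this reaction with a trained classifier and reports no path followed from it at a DFT level; ours, on the data set's geometries, are the bond orders and charges, at B3LYP-D3(BJ)/def2-SVP. For the forward step the calculation gives a barrier of 77.5 kcal/mol in electronic energy at B3LYP-D3/TZVP in the gas phase (above the separate reactants, each as the data set optimised it on its own). The balance of the two sides is a reaction energy of 14.1 kcal/mol in electronic energy at B3LYP-D3/TZVP in the gas phase (between the molecules of the two sides, each as the data set optimised it on its own). For the way back the calculation gives a 63.4 kcal/mol reverse barrier in electronic energy at B3LYP-D3/TZVP in the gas phase (above the product as the data set optimised it on its own).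

The verdicts are taken item by item. On the height: the blind forecast of 74.0 kcal/mol for the barrier in electronic energy at B3LYP-D3/TZVP in the gas phase (above the separate reactants, each as the data set optimised it on its own) was 3.5 kcal/mol too low. On the position of the saddle point: the blind forecast that the transition state would be late does not hold: this is a central transition state. On the bond that H4 makes: the blind forecast of 1.18 Å for O5-H4 at the transition state was 0.40 Å too short. On the bond that H4 gives up: the forecast of 1.25 Å for O4-H4 was 0.22 Å too long.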